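`[RhH2+:7]<-1(<-[OH:3]C)(<-[P:6](C)(C)C)(<-[P:2](C)(C)C)<-[CH2:5]=[CH:4]1[C@H](CCC(=O)OC)NC([C@@H]1CCCNC1)=[O:1]`

Start with what stays put: the amide, the ester-bearing chain and the piperidine ring on the branch at C4 ride through the step unchanged.

`[RhH2+:7]<-1(<-[OH:3]C)(<-[P:6](C)(C)C)(<-[P:2](C)(C)C)<-[CH2:5]=[CH:4]1[C@H](CCC(=O)OC)NC([C@@H]1CCCNC1)=[O:1]>>[RhH+:7](<-[P:2](C)(C)C)(<-[OH:3]C)([C@@H:4]([C@H](CCC(=O)OC)NC(=[O:1])[C@H]1CNCCC1)[CH3:5])<-[P:6](C)(C)C`

The step is a hydride shift from a cationic rhodium dihydride to the end carbon of a bound alkene. In the starting complex Rh7 bears two trimethylphosphine ligands and methanol. Beside them sit H7, a second hydride and the alkene C4-C5, held side-on. The complex holds one positive charge in all, and no counterion was included. Both geometries and energies were computed with OrbMol v2, a neural network potential.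

A blind forecast came first; the forecaster had the kind of step, the drawing and a short note on the start, and no number. The forecaster took the metal for an electron-poor centre whose positive charge left the alkene a weak donor but readied H7 to shift onto the nearby terminal carbon C5, with the metal keeping C4 as a secondary alkyl. The note on the starting form promised little reorganisation and hydride migrations rarely cost much, yet the forecaster saw crowding from the branch on C4 and some extra cost in putting the metal on a substituted carbon, and settled on a low but real barrier. The forecaster then weighed the new carbon-hydrogen and metal-carbon bonds against the lost pi bond and metal-hydrogen bond and leaned downhill, though the opened coordination site and the hindered alkyl took some of that back. A weak agostic contact, or O1 and H3 settling into good contacts, seemed likely to recover part of that cost, which pointed to a modestly exothermic step. At the transition state the forecaster pictured H7 still clearly bound to the metal, its bond stretched only moderately.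

Now the calculation. OrbMol v2 aims to copy ωB97M-V/def2-TZVPD, and a small network trained at this level on like steps corrected its electronic energies. C5-H7 forms, and Rh7-H7 and Rh7-C5 pass into an agostic contact. The measure is gas-phase electronic energy, from the starting form. The calculation gives a 2.6 kcal/mol barrier for the step. The path was followed from one starting conformer. For the barrier the forecast was 8.0 kcal/mol, 5.4 kcal/mol too high. The alkene starts lined up with the bond from Rh7 to H7, so no turn is in the barrier. The second minimum sits 2.9 kcal/mol below the first, with a return barrier of 5.5 kcal/mol standing behind it. The guess for end minus start, -5.0 kcal/mol, lay 2.1 kcal/mol too low. In one direction, forward or back, the barrier lies near the method's error. Zero-point energy is not part of the electronic energies, while a hydrogen moves in this step.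

Follow H7 first: Rh7-H7 stands at 1.61 Å at the top of the barrier, against 1.57 Å in the starting form and 1.83 Å in the final form. For Rh7-H7 at the saddle the guess came to 1.64 Å, 0.03 Å too long. No length is given for C5-H7 at the transition state, where the method is less certain. C5-H7 is 1.19 Å in the final form. Then the metal and its carbons. Rh7-C5 runs from 2.27 Å through 2.24 Å at the top of the barrier to 2.32 Å. At the top of the barrier Rh7-C4 is 2.17 Å, in the final form 2.08 Å. C4-C5 runs from 1.38 Å in the starting form to 1.42 Å at the top of the barrier and to 1.49 Å in the final form. It is not drawn, but at the end H7 and C5 are still held by Rh7, an agostic contact. The phosphorus atoms are worth a line too. Rh7-P2 is 2.38 Å in the starting form, 2.33 Å at the top of the barrier and 2.24 Å in the final form. Rh7-P6 goes from 2.28 Å through 2.31 Å at the top of the barrier to 2.37 Å. H3···O1 stays at 1.7 Å throughout. Forms with the ligands rearranged were not computed. Only this one step of the cycle was calculated.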